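Notes to self, on one step. Start at the reactant end of the path, where no bond has begun to change and both partners are as drawn: `[CH:5]#[N+:7][S-:6].c1coc([C:1]#[N:2])n1>>c1coc(-[c:1]2[s:6][n:7][cH:5][n:2]2)n1`. The first partner is `[CH:5]#[N+:7][S-:6]`, three heavy atoms in a row, with C5 joined to N7 and N7 joined to S6. C5 and N7 share a triple bond, N7 has the formal positive charge and S6 has the formal negative charge. The second partner is `c1coc([C:1]#[N:2])n1`, where C1 and N2 make up a cyano group on a ring. That ring is an oxazole: five atoms, made up of one oxygen, one nitrogen and three carbons. The step drawn here, read from left to right, is a 1,3-dipolar cycloaddition of a nitrile sulfide to a nitrile.

Now the account of the bonds. Two bonds form, and none breaks. C5-N2 joins the carbon end of the first partner to the nitrogen of the cyano group. S6-C1 joins the sulfur end of the first partner to the carbon of the cyano group. C5-N7 and N2-C1 are both drawn triple on the left of the arrow, and both stand as bonds of the new ring on the right. The product is `c1coc(-[c:1]2[s:6][n:7][cH:5][n:2]2)n1`, two five-membered rings joined by a single bond. Walking round the new ring gives C1, S6, N7, C5, N2 and back to C1. The formal charges of the first partner are gone in this drawing.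

What do the reacting atoms carry? C5 has one hydrogen, and that is its sole substituent. N7 and S6 have no substituents, and neither does N2. C1 has the oxazole ring attached through the ring carbon that lies between the ring oxygen and the ring nitrogen, so both of those heteroatoms sit next to that attachment point. In the product, that same oxazole group stays on C1, and the hydrogen stays on C5. The bonds inside the oxazole ring are among none of those that change in this step.

A bond's progress is the share made of its change in Wiberg bond order from end to end of the path; the energies, electronic, in the gas phase, at B3LYP-D3(BJ)/def2-SVP, count from the complex of the two partners. This step's barrier is 9.8 kcal/mol and its reaction energy -53.6 kcal/mol. The saddle point in numbers: C5-N2 2.22 Å (bond order 0.23) and S6-C1 2.57 Å (bond order 0.25). 19%: so far, on the mean, the two forming bonds have come at the saddle point; over 58 steps of the class, computed alike, the median is 20%, and the middle eight tenths run from 17% to 22%: this step lies inside that span. Of these steps the half with a reaction energy of -51.9 kcal/mol or under has its saddle points at a median of 18%, the other half at 21%: in this class the bonds have come less far at the saddle points of the more downhill steps; this step is of the more downhill half. Its class beside two others computed alike, in the order of their median reaction energies; each gives that median and the median of how far the bonds have come at the saddle points: this step's class, 58 steps: -51.9 kcal/mol, 20%; a six-electron ring closure of a dienylketene to a cyclohexa-2,4-dienone, 138 steps: -29.2 kcal/mol, 27%; a Nazarov cyclisation, 139 steps: -5.5 kcal/mol, 41%. Within 3 points of the median of this step's class: there lie eight of ten or more of its steps, and so much a next step of the class has to allow for; less far the more downhill that next step is.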